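In `CC(=O)[CH:2]=[N+:1]=[N-:8]` the carbon C2 carries one hydrogen and an acetyl group, and it is joined through N1 to the terminal nitrogen N8. In `C[C:6](CO)=[CH2:5]` the carbon C6 bears a methyl group and a hydroxymethyl group, while C5 is an unsubstituted methylene end. The product `CC(=O)[C@H:2]1[N:1]=[N:8][CH2:5][C@@:6]1(C)CO` contains a ring of five atoms. Two new bonds are needed for it: C2-C6 forms and N8-C5 forms. In the drawn structures C2-N1 drops to a single bond and C6-C5 drops to a single bond. C6 ends up with four carbon neighbours, next to the carbon that holds the acetyl group.

The forecaster reasoned that the acetyl group stabilises the diazo compound by conjugation, which should make the climb harder than for an unsubstituted diazoalkane. The alkene has only alkyl-type substituents, and the forecaster judged that the orbital match would be moderate. It reasoned that the s-trans arrangement should cost some extra conformational energy. A further cost was expected from building a fully substituted carbon beside C2. For the reaction energy the forecaster argued that trading two pi bonds for two sigma bonds should release much energy. It thought that the lost conjugation and the quaternary centre would take some of that back.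

For the energies a convention is needed: the level is ωB97M-V/def2-TZVP//B3LYP-D3(BJ)/def2-SVP in the gas phase and the energies are given in electronic energy, unless something else is named; a barrier is counted from the separated molecules. The saddle point, in which the reacting atoms form a ring of five, lies at a barrier of 19.6 kcal/mol in electronic energy above the separated molecules at ωB97M-V/def2-TZVP//B3LYP-D3(BJ)/def2-SVP in the gas phase. On the height of this climb, the blind forecast of 19.0 kcal/mol for the barrier in electronic energy above the separated molecules at ωB97M-V/def2-TZVP//B3LYP-D3(BJ)/def2-SVP in the gas phase lies 0.6 kcal/mol under the calculated value and counts as a hit. The blind forecast of -33.0 kcal/mol for the reaction energy in electronic energy between the separate, relaxed molecules of the two sides at ωB97M-V/def2-TZVP//B3LYP-D3(BJ)/def2-SVP in the gas phase lies 0.6 kcal/mol under the calculated value and counts as a hit.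

The starting point of the count comes next. The two partners form a complex, and from it the calculation finds a barrier of 28.6 kcal/mol in electronic energy above the complex of the two partners at ωB97M-V/def2-TZVP//B3LYP-D3(BJ)/def2-SVP in the gas phase. At the level of the geometries, counted from the complex of the two partners the barrier in electronic energy at B3LYP-D3(BJ)/def2-SVP in the gas phase is 13.2 kcal/mol higher than counted from the separated molecules. The depth of the complex is no sharp number here: in a double-zeta basis close partners borrow each other's basis functions, and that lowers both the complex and the transition state by a few kcal/mol against the separated molecules.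

The level of theory is the remaining variable: on the geometries optimised at B3LYP-D3(BJ)/def2-SVP, the saddle point's and those of the minima on both sides, the barrier in electronic energy above the separated molecules in the gas phase comes to 13.1 kcal/mol at B3LYP-D3(BJ)/def2-SVP, 18.4 kcal/mol at B3LYP-D3(BJ)/def2-TZVP, 18.3 kcal/mol at M06-2X/6-311+G(d,p), 22.1 kcal/mol at ωB97X-D/def2-TZVP and 19.6 kcal/mol at ωB97M-V/def2-TZVP. Against the geometry's own level the shifts are as follows: in electronic energy in the gas phase, the change from B3LYP-D3(BJ)/def2-SVP to B3LYP-D3(BJ)/def2-TZVP//B3LYP-D3(BJ)/def2-SVP raises the barrier, counted from the separated molecules, by 5.2 kcal/mol. In electronic energy in the gas phase, the change from B3LYP-D3(BJ)/def2-SVP to M06-2X/6-311+G(d,p)//B3LYP-D3(BJ)/def2-SVP raises the barrier, counted from the separated molecules, by 5.1 kcal/mol. In electronic energy in the gas phase, the change from B3LYP-D3(BJ)/def2-SVP to ωB97X-D/def2-TZVP//B3LYP-D3(BJ)/def2-SVP raises the barrier, counted from the separated molecules, by 9.0 kcal/mol.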